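How far apart do two levels of theory put the barrier of `C/C(C1CCC1)=[C:4]1/[CH2:2][C:9](=O)[O:3]1>>CC(C1CCC1)=[C:4]=[CH2:2].O=[C:9]=[O:3]`, and what do I allow for on a next step of its class?

As drawn, from left to right, this step is a loss of carbon dioxide from a 4-alkylidene beta-lactone to an allene.

Two bonds have to break, C2-C9 and O3-C4, and the answer starts from where they sit. The reactant has a four-membered ring made of C4, C2, C9 and O3. C2 is a methylene carbon with two hydrogens, bonded to C4 and to C9. C9 is the carbonyl carbon of the lactone: it bears the carbonyl oxygen and is bonded to the ring oxygen O3. C4 has no hydrogen: it is bonded to O3 and to C2, and an exocyclic double bond joins it to a carbon that bears a methyl group and a cyclobutyl ring.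

Breaking those two ring bonds opens the ring and gives two molecules. C2-C4 rises to a double bond, and C4 now stands between two double bonds in the allene `[CH2:2]=[C:4]=C(C)C1CCC1`, with C2 as its methylene end. C9-O3 rises to a double bond, and C9 now bears two double bonds to oxygen in carbon dioxide, `O=C=O`.

The geometries come from B3LYP-D3(BJ)/def2-SVP; the barriers, electronic energies in the gas phase, count from the reactant at its lowest located minimum.

-1.0 kcal/mol: by so much this step's barrier moves from M06-2X/def2-TZVP, 49.1 kcal/mol, to ωB97M-V/def2-TZVP, 48.1 kcal/mol.

Its class, 60 steps computed alike, has a median of -1.1 kcal/mol for that change, with eight of ten from -1.4 kcal/mol to -0.7 kcal/mol: this step lies inside that span.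

For a next step computed alike expect the barrier at ωB97M-V/def2-TZVP within 0.4 kcal/mol of its barrier at M06-2X/def2-TZVP plus the class's median: in the class itself that held for eight of ten or more of the steps.

Taken as it is, this step's barrier at M06-2X/def2-TZVP misses the one at ωB97M-V/def2-TZVP by 1.0 kcal/mol; the class's median added gives a sum of 48.0 kcal/mol, 0.1 kcal/mol away: within the allowance.

This step belongs to the 60 steps counted.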